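As drawn, `C[c:3]1o[c:1](C)[cH:5][cH:9]1.N#Cc1cccc([CH:8]=[O:4])c1>>C[C@:3]12O[C@:1](C)([CH:5]=[CH:9]1)[O:4][C@H:8]2c1cccc(C#N)c1` places a methyl group on each of C1 and C3, the two ring carbons bonded to the ring oxygen of the furan, while C5 and C9 carry hydrogen. The aldehyde carbon C8 bears O4, one hydrogen and a benzene ring with a cyano group meta to it. C3-C8 forms and C1-O4 forms, C8-O4 drops to a single bond, and C9-C5 rises to a double bond. The step drawn here, read from left to right, is a hetero-Diels-Alder reaction of a diene with a heterodienophile.

From the structures, the forecaster reasoned that the furan ring would have to give up its aromatic character. It thought that trading the carbonyl pi bond for two sigma bonds would offer a weak driving force. The forecaster argued that the bridged product would add a further cost. It reasoned that the methyl and cyano groups would help somewhat. The forecaster judged that the costs would outweigh this help at the barrier. The two new sigma bonds should only just outpay those costs, so the forecaster expected a slightly downhill reaction energy.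

How high is the climb? Unless the sentence names something else, read every energy as electronic energy at ωB97M-V/def2-TZVP on geometries from B3LYP-D3(BJ)/def2-SVP in the gas phase and every barrier as measured from the separated molecules. The calculation finds a 19.6 kcal/mol barrier above the separated molecules, in electronic energy at ωB97M-V/def2-TZVP//B3LYP-D3(BJ)/def2-SVP in the gas phase. The blind forecast of 27.0 kcal/mol for the barrier in electronic energy above the separated molecules at ωB97M-V/def2-TZVP//B3LYP-D3(BJ)/def2-SVP in the gas phase came out 7.4 kcal/mol too high.

The two partners also form a complex, and that minimum offers a second starting point. Taken from the complex, the same saddle point shows a 26.3 kcal/mol barrier above the complex of the two partners, in electronic energy at ωB97M-V/def2-TZVP//B3LYP-D3(BJ)/def2-SVP in the gas phase. The distance between the two zeros can also be read at the level of the geometries. Counted from the complex of the two partners the barrier in electronic energy at B3LYP-D3(BJ)/def2-SVP in the gas phase is 8.5 kcal/mol higher than counted from the separated molecules. One caution: in a basis of this size each partner borrows the other's basis functions once the two are close, which lowers the complex and the transition state by a few kcal/mol against the separated molecules (basis-set superposition).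

The method can be changed while the geometries stay as they are. With the saddle point and the minima on both sides kept as optimised at B3LYP-D3(BJ)/def2-SVP, the barrier in electronic energy above the separated molecules in the gas phase comes to 19.4 kcal/mol at B3LYP-D3(BJ)/def2-SVP, 18.7 kcal/mol at B3LYP-D3(BJ)/6-31G(d), 19.3 kcal/mol at M06-2X/6-311+G(d,p), 21.2 kcal/mol at ωB97X-D/6-311+G(d,p) and 19.6 kcal/mol at ωB97M-V/def2-TZVP. Each value can then be set beside the one from the level of the geometries. Going from B3LYP-D3(BJ)/def2-SVP to B3LYP-D3(BJ)/6-31G(d)//B3LYP-D3(BJ)/def2-SVP, in electronic energy in the gas phase, moves the barrier, counted from the separated molecules, by 0.7 kcal/mol: the two values count as about the same. Next, going from B3LYP-D3(BJ)/def2-SVP to M06-2X/6-311+G(d,p)//B3LYP-D3(BJ)/def2-SVP, in electronic energy in the gas phase, moves the barrier, counted from the separated molecules, by 0.1 kcal/mol: the two values count as about the same. In the third pair, going from B3LYP-D3(BJ)/def2-SVP to ωB97X-D/6-311+G(d,p)//B3LYP-D3(BJ)/def2-SVP, in electronic energy in the gas phase, raises the barrier, counted from the separated molecules, by 1.8 kcal/mol.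

The medium comes last, through four continuum models. At B3LYP-D3(BJ)/def2-SVP, in electronic energy, a conductor-like polarizable continuum model of acetonitrile in place of the gas phase moves the barrier, counted from the separated molecules, by 0.5 kcal/mol: the two values count as about the same; at B3LYP-D3(BJ)/def2-SVP, in electronic energy, the SMD (solvation model based on density) continuum model of acetonitrile in place of the gas phase raises the barrier, counted from the separated molecules, by 1.3 kcal/mol. At B3LYP-D3(BJ)/def2-SVP, in electronic energy, a conductor-like polarizable continuum model of toluene in place of the gas phase moves the barrier, counted from the separated molecules, by 0.3 kcal/mol: the two values count as about the same; at B3LYP-D3(BJ)/def2-SVP, in electronic energy, the SMD (solvation model based on density) continuum model of toluene in place of the gas phase raises the barrier, counted from the separated molecules, by 1.5 kcal/mol.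

What remains is where the step leads. The step has a reaction energy of -1.0 kcal/mol between the separate, relaxed molecules of the two sides, in electronic energy at ωB97M-V/def2-TZVP//B3LYP-D3(BJ)/def2-SVP in the gas phase. The blind forecast of -4.0 kcal/mol for the reaction energy in electronic energy between the separate, relaxed molecules of the two sides at ωB97M-V/def2-TZVP//B3LYP-D3(BJ)/def2-SVP in the gas phase came out 3.0 kcal/mol too low. The path shows a reaction energy of 5.6 kcal/mol between the minima at the two ends of the path, in electronic energy at ωB97M-V/def2-TZVP//B3LYP-D3(BJ)/def2-SVP in the gas phase. The path also shows a reaction energy of 13.7 kcal/mol between the minima at the two ends of the path, in electronic energy at B3LYP-D3(BJ)/def2-SVP in the gas phase.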